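In `O=[C:1]1[CH2:2][CH:8]=[C:7](Cl)[C@H:4](c2ccccc2)[O:9]1` a phenyl group sits on C4, next to the ring oxygen O9, and a chlorine sits on C7, the neighbouring alkene carbon. The carbonyl carbon C1 lies between O9 and the methylene carbon C2, and C8 completes the six-membered ring as the double-bond partner of C7. The step as drawn is `O=[C:1]1[CH2:2][CH:8]=[C:7](Cl)[C@H:4](c2ccccc2)[O:9]1>>O=[C:1]=[O:9].Cl/[C:7]([CH:8]=[CH2:2])=[CH:4]/c1ccccc1`. The step drawn here, read from left to right, is a retro-hetero-Diels-Alder loss of carbon dioxide from a 3,6-dihydro-2-pyranone to a diene. C2-C1 and C4-O9 break. C2-C8, C7-C4 and O9-C1 each rise to a double bond, and C8-C7 drops to a single bond.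

The forecaster reasoned that the cost of stretching C2-C1 and C4-O9 would set the barrier, since the diene and the new carbon-oxygen double bond of carbon dioxide would still be forming. It thought the phenyl group on C4 should help by stabilizing developing radical or cationic character at the benzylic carbon. It expected the chlorine on C7 to leave the ring opening unimpeded. The forecaster expected this benzylic assistance and an asynchronous passage to bring the barrier down. The forecaster argued that carbon dioxide and a phenyl-conjugated diene would more than repay the two broken ring bonds. It concluded that the step should run downhill in electronic energy.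

How high is the saddle point? Unless something else is named, an energy here is an electronic energy at ωB97M-V/def2-TZVP on geometries from B3LYP-D3(BJ)/def2-SVP in the gas phase, and a barrier is counted from the reactant at its lowest located minimum. The calculation finds a barrier in electronic energy above the reactant at its lowest located minimum at ωB97M-V/def2-TZVP//B3LYP-D3(BJ)/def2-SVP in the gas phase that comes to 47.5 kcal/mol. The blind forecast of 37.0 kcal/mol for the barrier in electronic energy above the reactant at its lowest located minimum at ωB97M-V/def2-TZVP//B3LYP-D3(BJ)/def2-SVP in the gas phase was 10.5 kcal/mol too low.

The same saddle point can also be quoted in other kinds of energy. Zero-point energy is the vibrational energy that a molecule retains even in its lowest vibrational state. With that term included, the saddle point stands at a barrier in electronic energy with zero-point energy above the reactant at its lowest located minimum at ωB97M-V/def2-TZVP//B3LYP-D3(BJ)/def2-SVP in the gas phase that comes to 44.7 kcal/mol. For the enthalpy, the step has a barrier in enthalpy above the reactant at its lowest located minimum at ωB97M-V/def2-TZVP//B3LYP-D3(BJ)/def2-SVP in the gas phase that comes to 45.0 kcal/mol. The free energy comes next, with a barrier in free energy (harmonic, 1 atm) above the reactant at its lowest located minimum at ωB97M-V/def2-TZVP//B3LYP-D3(BJ)/def2-SVP in the gas phase that comes to 44.7 kcal/mol. Passing to the other standard state brings a barrier in free energy (harmonic, 1 M) above the reactant at its lowest located minimum at ωB97M-V/def2-TZVP//B3LYP-D3(BJ)/def2-SVP in the gas phase that comes to 44.7 kcal/mol. A separate treatment of the low modes yields a barrier in free energy (low modes after Grimme, 1 atm) above the reactant at its lowest located minimum at ωB97M-V/def2-TZVP//B3LYP-D3(BJ)/def2-SVP in the gas phase that comes to 44.5 kcal/mol. The change of standard state on that footing brings a barrier in free energy (low modes after Grimme, 1 M) above the reactant at its lowest located minimum at ωB97M-V/def2-TZVP//B3LYP-D3(BJ)/def2-SVP in the gas phase that comes to 44.5 kcal/mol.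

Where does the step lead? The path ends on a reaction energy in electronic energy between the minima at the two ends of the path at ωB97M-V/def2-TZVP//B3LYP-D3(BJ)/def2-SVP in the gas phase that comes to 0.3 kcal/mol. The same path shows a reaction energy in electronic energy between the minima at the two ends of the path at B3LYP-D3(BJ)/def2-SVP in the gas phase that comes to -1.4 kcal/mol. The separated products give a reaction energy in electronic energy between the separate, relaxed molecules of the two sides at ωB97M-V/def2-TZVP//B3LYP-D3(BJ)/def2-SVP in the gas phase that comes to 0.8 kcal/mol. The blind forecast of -11.0 kcal/mol for the reaction energy in electronic energy between the separate, relaxed molecules of the two sides at ωB97M-V/def2-TZVP//B3LYP-D3(BJ)/def2-SVP in the gas phase was 11.8 kcal/mol too low.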